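I start at the reactant end, with each molecule as drawn. I write the reaction down so that I can read it: `c1ccc([C:5]#[N+:3][CH2-:8])cc1.C1CC1[C:1]#[CH:9]>>c1ccc([C:5]2=[N:3][CH2:8][CH:9]=[C:1]2C2CC2)cc1`. The step drawn here, read from left to right, is a 1,3-dipolar cycloaddition of a nitrile ylide to an alkyne.

Now the left partner. A phenyl ring is bonded to C5. C5 is joined to N3, and N3 is joined to C8. N3 bears the positive charge. C8 is a methylene end and bears the negative charge. So the chain has three atoms: C5, N3, C8.

Now the right partner. It is an alkyne. C1 carries a cyclopropyl group. C9 carries one hydrogen. C1-C9 is drawn as a triple bond.

Now the right-hand side. The product has a five-membered ring. That ring runs C5, N3, C8, C9, C1 and back to C5. C5 keeps the phenyl ring. C1 keeps the cyclopropyl group. C1-C9 is drawn as a double bond there, and C5-N3 has also dropped from a triple to a double bond. So two bonds form: C5-C1 and C8-C9. The methylene end C8 pairs with C9, and C5 pairs with C1. I commit to that reading of the structures.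

I fix my terms now. Energies are given in electronic energy at B3LYP-D3(BJ)/def2-SVP in the gas phase and a barrier is counted from the complex of the two partners, unless something else is named. Bond orders are Wiberg bond orders in the IAO basis and charges are IAO charges.

Three things are open: where the transition state lies, how far the forming bonds have come there, and how high it stands. I take them one at a time.

Where does the transition state lie? 28% of the stretch of the path in which the bonds change lies before the transition state.

I look at C5-C1 and C8-C9 now. 28% into the stretch of the path in which the bonds change, the electronic energy at B3LYP-D3(BJ)/def2-SVP in the gas phase stands at 11.7 kcal/mol above the complex of the two partners; C5-C1 is 2.47 Å long (bond order 0.19), C8-C9 is 2.47 Å long (0.21).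

How far have the two forming bonds come at the transition state? The two forming bonds have made 19% of their change in bond order at the transition state, on average: by that measure (under 40% early, over 60% late) it is early; where it lies on the way, in per cent of the stretch, is another measure.

How high does the transition state stand? The calculation gives a barrier of 11.7 kcal/mol at B3LYP-D3(BJ)/def2-SVP in the gas phase, in electronic energy, above the complex of the two partners. Beside it stands a barrier of 13.3 kcal/mol at ωB97M-V/def2-TZVP//B3LYP-D3(BJ)/def2-SVP in the gas phase, in electronic energy, above the complex of the two partners.

I note the shape and move on. The path runs in one stage.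

I go on along the path and look at C5-C1 and C8-C9 once more. 98% into the stretch of the path in which the bonds change, the electronic energy at B3LYP-D3(BJ)/def2-SVP in the gas phase stands at 65.2 kcal/mol below the complex of the two partners; C5-C1 is 1.69 Å long (bond order 0.96), C8-C9 is 1.54 Å long (1.01). From the point at 98% of that stretch the energy has 20.4 kcal/mol yet to fall to the minimum at the product end of the path. Over the step as drawn, the calculation finds a reaction energy of -85.6 kcal/mol at B3LYP-D3(BJ)/def2-SVP in the gas phase, in electronic energy, between the minima at the two ends of the path.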